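The bonds to be made and broken stand in `CC(C)(C)[C@@H:9]([F:7])[CH2:6][SiH3:2]>>CC(C)(C)[CH:9]=[CH2:6].[F:7][SiH3:2]`: Si2-F7 forms, Si2-C6 breaks and C9-F7 breaks. C6-C9 rises to a double bond. As drawn, from left to right, this step is a four-centre beta-elimination of a 2-substituted ethylsilane. Read along the reactant, the chain runs from Si2 through the methylene carbon C6 to C9, which carries F7, one hydrogen and the tert-butyl group. F7 and Si2 are thus separated by two carbon atoms, and the new bond joins the two ends of this chain. C9 is a stereocentre in the reactant and a doubly bonded carbon in the product. The tert-butyl group stays untouched in the drawing and ends on the alkene `C=CC(C)(C)C`, while F7 and Si2 leave as `F[SiH3]`.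

These structures pose three questions. How high is the saddle point that lies between them? From which point on the energy surface is that height counted? And what number comes out when the same structures are taken to other levels of theory?

What follows is electronic energy at ωB97M-V/def2-TZVP on geometries from B3LYP-D3(BJ)/def2-SVP in the gas phase wherever nothing else is named, with each barrier counted from the reactant at its lowest located minimum. On this count the step carries a 29.6 kcal/mol barrier in electronic energy above the reactant at its lowest located minimum at ωB97M-V/def2-TZVP//B3LYP-D3(BJ)/def2-SVP in the gas phase. That count has the reactant as its zero. The path through the saddle point ends on the reactant side in a minimum of its own, and that minimum offers a second place to start. Counted that way, the calculation gives a 29.6 kcal/mol barrier in electronic energy above the minimum at the reactant end of the path at ωB97M-V/def2-TZVP//B3LYP-D3(BJ)/def2-SVP in the gas phase.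

The geometries can stay as they are while the energy method changes. With the saddle point and the minima on both sides kept as optimised at B3LYP-D3(BJ)/def2-SVP, the barrier in electronic energy above the reactant at its lowest located minimum in the gas phase comes to 32.2 kcal/mol at B3LYP-D3(BJ)/def2-SVP, 27.7 kcal/mol at B3LYP-D3(BJ)/def2-TZVP, 35.0 kcal/mol at M06-2X/6-311+G(d,p), 32.6 kcal/mol at M06-2X/def2-TZVP and 29.6 kcal/mol at ωB97M-V/def2-TZVP. Each of these values can then be read against the level that supplied the geometries. Taking the comparisons in turn, in electronic energy in the gas phase, the change from B3LYP-D3(BJ)/def2-SVP to B3LYP-D3(BJ)/def2-TZVP//B3LYP-D3(BJ)/def2-SVP lowers the barrier, counted from the reactant at its lowest located minimum, by 4.5 kcal/mol. Next, in electronic energy in the gas phase, the change from B3LYP-D3(BJ)/def2-SVP to M06-2X/6-311+G(d,p)//B3LYP-D3(BJ)/def2-SVP raises the barrier, counted from the reactant at its lowest located minimum, by 2.8 kcal/mol. Finally, in electronic energy in the gas phase, the change from B3LYP-D3(BJ)/def2-SVP to M06-2X/def2-TZVP//B3LYP-D3(BJ)/def2-SVP moves the barrier, counted from the reactant at its lowest located minimum, by 0.4 kcal/mol, which counts as about the same.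

What remains is where the step leads, from the minimum on the reactant side to the products at the other end of the path. The step has a -10.9 kcal/mol reaction energy in electronic energy between the minima at the two ends of the path at B3LYP-D3(BJ)/def2-SVP in the gas phase. This step shows a -14.5 kcal/mol reaction energy in electronic energy between the minima at the two ends of the path at ωB97M-V/def2-TZVP//B3LYP-D3(BJ)/def2-SVP in the gas phase.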